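What sits on the atoms that react? Look at the step as drawn: `Cl[C:5]1=[CH:9]C[CH:4]=[CH:8]1.C/[N:1]=[CH:7]/c1cccc(F)c1>>C[N:1]1[C@@H:4]2C[C@@H:9]([C:5](Cl)=[CH:8]2)[C@H:7]1c1cccc(F)c1`. You have a five-membered ring carrying chlorine on C5. C9 is the ring carbon right next to C5, and C4 is its counterpart at the other end of the diene, bonded to C8, which carries only hydrogen. A methylene group links C4 and C9. On the other partner, N1 bears a methyl group, and C7 bears a phenyl ring with a fluorine on it.

The step drawn here, read from left to right, is a hetero-Diels-Alder reaction of a diene with a heterodienophile. Which bonds change? C9-C7 forms, and C4-N1 forms. C7-N1 drops to a single bond, C9-C5 drops to a single bond, and C8-C4 drops to a single bond, while C5-C8 rises to a double bond.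

Where was the geometry found? The saddle point and the minima on both sides were optimised at B3LYP-D3(BJ)/def2-SVP, and at that saddle point the reacting atoms form a ring of six atoms, with an endo shape. You then have two single-point levels on those geometries, PBE0-D3(BJ)/def2-SVP and ωB97M-V/def2-TZVP. What does each of them do to the barrier, and how high is that barrier at each level?

Unless something else is named, barriers are counted from the separated molecules and given in electronic energy, in the gas phase, at B3LYP-D3(BJ)/def2-SVP. Take the shifts now, one level at a time. With B3LYP-D3(BJ)/def2-SVP as the reference, PBE0-D3(BJ)/def2-SVP//B3LYP-D3(BJ)/def2-SVP gives a barrier, counted from the separated molecules, that is 2.7 kcal/mol lower, in electronic energy in the gas phase. Now the second single-point level: with B3LYP-D3(BJ)/def2-SVP as the reference, ωB97M-V/def2-TZVP//B3LYP-D3(BJ)/def2-SVP gives a barrier, counted from the separated molecules, that is 6.3 kcal/mol higher, in electronic energy in the gas phase.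

And the barriers themselves? The calculation gives a barrier of 18.5 kcal/mol at B3LYP-D3(BJ)/def2-SVP in the gas phase, in electronic energy, above the separated molecules. Next comes a barrier of 15.8 kcal/mol at PBE0-D3(BJ)/def2-SVP//B3LYP-D3(BJ)/def2-SVP in the gas phase, in electronic energy, above the separated molecules. Then you have a barrier of 24.8 kcal/mol at ωB97M-V/def2-TZVP//B3LYP-D3(BJ)/def2-SVP in the gas phase, in electronic energy, above the separated molecules.

What about the step as a whole, product against reactants? Here the computed step has a -14.2 kcal/mol reaction energy at B3LYP-D3(BJ)/def2-SVP in the gas phase, in electronic energy, between the separate, relaxed molecules of the two sides. Beside it stands a -23.6 kcal/mol reaction energy at PBE0-D3(BJ)/def2-SVP//B3LYP-D3(BJ)/def2-SVP in the gas phase, in electronic energy, between the separate, relaxed molecules of the two sides. Then comes a -16.1 kcal/mol reaction energy at ωB97M-V/def2-TZVP//B3LYP-D3(BJ)/def2-SVP in the gas phase, in electronic energy, between the separate, relaxed molecules of the two sides.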